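The case under discussion is drawn as `N#CC[N:3]=[N+:8]=[N-:9].CS(=O)(=O)/[CH:1]=[CH:2]/C>>CS(=O)(=O)[C@H:1]1[N:3](CC#N)[N:8]=[N:9][C@@H:2]1C`. The substituents can be read off this drawing directly. In the azide, N3 is the nitrogen that carries the substituent, a methylene group bearing a cyano group, and the cyano group stands one atom removed from N3. N8 is the central nitrogen, with a formal positive charge. N9 is the terminal nitrogen, with a formal negative charge and no substituent. In the alkene, C1 carries a methylsulfonyl group, attached through sulfur, and one hydrogen. C2 carries a methyl group and one hydrogen, and these two substituents are drawn trans across the double bond.

Reading across the arrow, N3 is joined to C1 and N9 to C2. The carbon with the sulfonyl group is therefore bonded to the substituted nitrogen, and the carbon with the methyl group is bonded to the terminal nitrogen. Two bonds form, N3-C1 and N9-C2, and the drawing marks none as breaking. The product as drawn holds a five-membered ring of C1, N3, N8, N9 and C2, and it bears no formal charges. All three substituents stay where they were: the cyanomethyl group on N3, the methylsulfonyl group on C1 and the methyl group on C2. In that ring C1 stands between N3 and C2, so the methylsulfonyl group is on the carbon flanked by the two other substituted ring atoms. C1 and C2 are both stereocentres in the product as drawn. The drawn structures give the connectivity at both ends of the arrow and say nothing about the timing of N3-C1 and N9-C2. Between those two ends lies the saddle point, where the reacting atoms form a ring of five atoms.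

Each number in a solvent rests on single points at the gas-phase geometries, in electronic energy at B3LYP-D3(BJ)/def2-SVP, and is set against the gas phase; the barrier is counted from the complex of the two partners; up to 0.5 kcal/mol counts as about the same. In the calculation the step carries a barrier of 21.2 kcal/mol in the gas phase. The conductor-like model lowers the barrier by 0.2 kcal/mol in acetonitrile and leaves it unchanged to the tenth of a kcal/mol in toluene: both count as about the same as in the gas phase. SMD lowers the barrier by 1.0 kcal/mol in acetonitrile and lowers it by 0.7 kcal/mol in toluene. For acetonitrile SMD leaves the barrier 0.8 kcal/mol below the conductor-like model's, the larger of the two gaps between the models. Charges are IAO charges. The labelled atoms are the three azide nitrogens N3, N8 and N9 and the two alkene carbons C1 and C2: at them N3-C1 and N9-C2 form, N3-N8 and C1-C2 each drop to a single bond, and N8-N9 is drawn double on both sides of the arrow. The labelled atoms bear 0.30 e less charge, whatever its sign, at the transition state than at the reactant end of the path. Take 100 steps computed alike whose labelled atoms bear over 0.10 e less charge, signs aside, at the transition state: acetonitrile in the conductor-like model lowers the barrier in 31 of them, leaves it about the same in 36 and raises it in 33; this step is among the 36 with about the same barrier; in SMD acetonitrile lowers this step's barrier.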